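On the left of `C=C(N)[CH:6]1[N:3]=[N:2][NH:1][CH2:7]1>>C=C(N)[CH:6]=[N+:3]=[N-:2].[NH:1]=[CH2:7]`, C6 bears one hydrogen and a side chain: a carbon that carries an amino group and a terminal methylene. C6 is also bonded to N3 and to C7, a ring methylene. C7 is bonded to N1, the nitrogen that bears a hydrogen, while N2 and N3 share the double bond of the ring. The reactant is thus a ring of five atoms, C6, N3, N2, N1 and C7, with the side chain on C6.

Two bonds break in this step, N1-N2 and C6-C7. C7-N1 rises to a double bond, and C6-N3 rises to a double bond. Two molecules leave the ring behind, one holding the side chain and the other holding N1 and C7.

The saddle point of this step, where the reacting atoms form a ring of five atoms, was optimised at B3LYP-D3(BJ)/def2-SVP, as were the minima on both sides. Every other level here is a single point on those geometries. How high is the barrier at each level? What reaction energy does each level assign to the step? And what shift does each level bring against the level of the geometry?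

For the answers, unless something else is named, an energy here is an electronic energy at B3LYP-D3(BJ)/def2-SVP in the gas phase, and a barrier is counted from the minimum at the reactant end of the path. The optimised structures themselves give a barrier in electronic energy above the minimum at the reactant end of the path at B3LYP-D3(BJ)/def2-SVP in the gas phase that comes to 38.1 kcal/mol. The first single point delivers a barrier in electronic energy above the minimum at the reactant end of the path at B3LYP/def2-SVP//B3LYP-D3(BJ)/def2-SVP in the gas phase that comes to 38.7 kcal/mol. The second yields a barrier in electronic energy above the minimum at the reactant end of the path at M06-2X/def2-TZVP//B3LYP-D3(BJ)/def2-SVP in the gas phase that comes to 42.6 kcal/mol. The third supplies a barrier in electronic energy above the minimum at the reactant end of the path at ωB97M-V/def2-TZVP//B3LYP-D3(BJ)/def2-SVP in the gas phase that comes to 44.1 kcal/mol.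

Now the reaction energies, in the same order. The optimised structures give a 20.1 kcal/mol reaction energy in electronic energy between the minima at the two ends of the path at B3LYP-D3(BJ)/def2-SVP in the gas phase. The first single point delivers an 18.5 kcal/mol reaction energy in electronic energy between the minima at the two ends of the path at B3LYP/def2-SVP//B3LYP-D3(BJ)/def2-SVP in the gas phase. The second yields a 22.3 kcal/mol reaction energy in electronic energy between the minima at the two ends of the path at M06-2X/def2-TZVP//B3LYP-D3(BJ)/def2-SVP in the gas phase. The third supplies a 24.9 kcal/mol reaction energy in electronic energy between the minima at the two ends of the path at ωB97M-V/def2-TZVP//B3LYP-D3(BJ)/def2-SVP in the gas phase.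

The shifts remain, and these statements concern this one saddle point alone. At B3LYP-D3(BJ)/def2-SVP, in electronic energy, the D3(BJ) dispersion term moves the barrier, counted from the minimum at the reactant end of the path, by 0.5 kcal/mol, which counts as about the same. For the second single point, in electronic energy in the gas phase, the change from B3LYP-D3(BJ)/def2-SVP to M06-2X/def2-TZVP//B3LYP-D3(BJ)/def2-SVP raises the barrier, counted from the minimum at the reactant end of the path, by 4.5 kcal/mol. For the third, in electronic energy in the gas phase, the change from B3LYP-D3(BJ)/def2-SVP to ωB97M-V/def2-TZVP//B3LYP-D3(BJ)/def2-SVP raises the barrier, counted from the minimum at the reactant end of the path, by 6.0 kcal/mol.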